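`COC(=O)[N-:5]/[N+:1](C)=[N:7]/C.COC(=O)[CH:2]=[CH2:3]>>COC(=O)[N:5]1[N:1](C)[N:7](C)[C@H:2](C(=O)OC)[CH2:3]1`

`COC(=O)[N-:5]/[N+:1](C)=[N:7]/C.N#CC[CH:2]=[CH2:3]>>COC(=O)[N:5]1[N:1](C)[N:7](C)[C@@H:2](CC#N)[CH2:3]1`

Taken from left to right as drawn, the one reaction is a 1,3-dipolar cycloaddition of an azimine to an alkene and so is the other.

The two reactions differ in a single group, the one on C2 of the alkene: the methoxycarbonyl member carries a methoxycarbonyl group there, the cyanomethyl member a cyanomethyl group. The left-hand side of each reaction holds two separate molecules. One is the same azimine in both members, a chain of three nitrogen atoms, N5, N1 and N7. N5 bears a methoxycarbonyl group of its own and a formal negative charge; N1 bears a methyl group and a formal positive charge and is joined to N7 by a double bond; N7 bears a methyl group. The other molecule is the alkene, with the double bond C2-C3 and a terminal methylene carbon, C3. The right-hand side of each reaction is one molecule with a five-membered ring of three nitrogen atoms and two carbon atoms, and it has no formal charges. Its new bonds are N7-C2 and N5-C3. N7-N1 drops to a single bond, and C2-C3 drops to a single bond. On the left-hand side the changed group is bonded directly to C2, an atom whose bonds change. On the right-hand side it stands on the same atom, now a ring carbon bonded to N7 and C3. In the methoxycarbonyl member the carbonyl carbon of the group is the atom attached to C2. In the cyanomethyl member a methylene carbon is attached to C2, and the cyano group is attached to that methylene carbon.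

Right-hand side less left-hand side, taken between the separate, relaxed molecules of the two sides: that is either member's reaction energy; the four reaction energies are electronic energies, computed at B3LYP-D3(BJ)/def2-SVP; the same structures, those optimised in the gas phase, are used in both media; which member has the lower, that is the more negative, reaction energy is said only for differences above 1.0 kcal/mol.

For the reaction energy in the gas phase the calculation returns -41.9 kcal/mol for the methoxycarbonyl member and -44.9 kcal/mol for the cyanomethyl member: the cyanomethyl member is lower in reaction energy by 3.0 kcal/mol.

The methoxycarbonyl member has a reaction energy of -38.8 kcal/mol in a conductor-like polarizable continuum model of toluene, the cyanomethyl member one of -41.4 kcal/mol: the cyanomethyl member is lower in reaction energy by 2.6 kcal/mol.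

The difference, the cyanomethyl member's reaction energy less the methoxycarbonyl member's, is itself a reaction energy: that of a formal exchange, the cyanomethyl member's reaction run forwards and the methoxycarbonyl member's run backwards.

Putting the conductor-like model of toluene in place of the gas phase shifts the methoxycarbonyl member's reaction energy by +3.1 kcal/mol and the cyanomethyl member's by +3.5 kcal/mol: the difference goes from -3.0 kcal/mol to -2.6 kcal/mol, a change of 0.4 kcal/mol.

For 289 pairs from 214 reactions of the class, one reaction energy shifts by 3.3 kcal/mol and a pair's difference by 0.5 kcal/mol (median sizes); in eight pairs out of ten the difference changes by 0.9 kcal/mol at most; ranking is possible in the gas phase for 224 pairs: in the conductor-like model of toluene the ranking comes out the same in 207, opposite in none, too close to call in 17; this pair was itself counted.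

On a further pair from this class, the difference in the conductor-like model of toluene can be put equal to the one in the gas phase, a rule that is off by 0.9 kcal/mol or less eight times out of ten; of the 224 ranked pairs the ranking survives in 207; one reaction energy alone shifts by 3.3 kcal/mol in the median, at least double the 0.5 kcal/mol of a difference; the accuracy of the continuum model is not what these counts test.

This pair: a change of 0.4 kcal/mol in the difference, within the 0.9 kcal/mol that covers eight pairs in ten; the cyanomethyl member stays the lower member, in the gas phase and in the conductor-like model of toluene.

How often such an estimate holds was counted on some computed cases of the class; for further cases it may hold less often.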